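`C[C:3]#[CH:5].C1CCC([S:2][OH:7])C1`

Today we change exactly one thing: the group on S2. In the cyclopentyl member S2 carries a five-membered carbon ring, and in the dimethoxymethyl member it carries a carbon with two methoxy groups. Everything else stays as drawn. Here is the cyclopentyl reaction: `C[C:3]#[CH:5].C1CCC([S:2][OH:7])C1>>C[C:3](=[CH2:5])[S@:2](C1CCCC1)=[O:7]`. And here is the dimethoxymethyl reaction: `C[C:3]#[CH:5].COC(OC)[S:2][OH:7]>>COC(OC)[S@@:2]([C:3](C)=[CH2:5])=[O:7]`.

Read the drawings with me. What happens to the atoms? In each reaction two bonds form and one breaks: O7-H7 breaks, H7 ends up on C5 as C5-H7 forms, and S2 binds C3 as C3-S2 forms. O7 stays on S2, and it is drawn doubly bonded to S2 in the product, while C3-C5 drops from a triple bond to a double bond.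

Where does the change sit, then? Directly on a reacting atom. S2 is one end of a new bond. The atom bound to S2 in the varied group is a carbon in both members. It bears two ring carbons in one and two oxygens in the other.

That leaves you with some open questions. How high is each barrier? What does each transition state look like at S2, and at the other reacting atoms? Where does each reaction end?

Take the barrier to begin with. For the energies in this case, unless the sentence names something else, read every energy as electronic energy at ωB97M-V/def2-TZVP on geometries from B3LYP-D3(BJ)/def2-SVP in the gas phase and every barrier as measured from the separated molecules. What does the swap of groups do? Going from the cyclopentyl member to the dimethoxymethyl member raises the barrier in electronic energy above the separated molecules at ωB97M-V/def2-TZVP//B3LYP-D3(BJ)/def2-SVP in the gas phase by 1.9 kcal/mol, from 13.7 kcal/mol to 15.6 kcal/mol.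

Now look at the two transition states, starting at the atom that carries the group. For what comes next, by bond order is meant the Wiberg bond order in the IAO basis, by charge the IAO charge, at B3LYP-D3(BJ)/def2-SVP. What charge sits on S2 in each member? The charge on S2 at the transition state of the cyclopentyl member, 0.57 e, is more positive than that at the transition state of the dimethoxymethyl member, 0.48 e.

Next comes the bond that S2 is making, C3-S2, and then the two bonds to the travelling hydrogen, C5-H7 and O7-H7. How far has each of them come, and what do the other reacting atoms carry? The two members are about the same in the share of its change in bond order that C5-H7 has made, the share of its change in bond order that C3-S2 has made, the share of its change in bond order that O7-H7 has made, the charge on C5, the charge on C3, the charge on O7 and the charge on H7, all at the transition state.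

You can also look inside each member on its own. How do the two bonds to H7 stand against each other? At the transition state of the cyclopentyl member, O7-H7 and C5-H7 are about equally far along. Likewise, O7-H7 and C5-H7 are about equally far along at the transition state of the dimethoxymethyl member.

Where does each reaction end up? The reaction energy in electronic energy between the separate, relaxed molecules of the two sides at ωB97M-V/def2-TZVP//B3LYP-D3(BJ)/def2-SVP in the gas phase for the cyclopentyl member, -30.9 kcal/mol, is lower than that for the dimethoxymethyl member, -27.9 kcal/mol.

And what about the barriers from the method that supplied the geometries? The barrier in electronic energy above the separated molecules at B3LYP-D3(BJ)/def2-SVP in the gas phase for the cyclopentyl member, 7.5 kcal/mol, and that for the dimethoxymethyl member, 8.0 kcal/mol, are about the same.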